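`CCC[C:9]([O:1][CH2:7][CH:3]=[CH2:4])=[CH2:6]`

Two bonds decide this step: C6-C4 forms and O1-C7 breaks. The molecule that undergoes it is `CCC[C:9]([O:1][CH2:7][CH:3]=[CH2:4])=[CH2:6]`, in which O1 joins the carbon C9 to the methylene C7.

What else changes in the drawn structures? C9-O1 rises to a double bond and C7-C3 rises to a double bond. C6-C9 drops to a single bond and C3-C4 drops to a single bond. What results is `CCC[C:9](=[O:1])[CH2:6][CH2:4][CH:3]=[CH2:7]`, a ketone with an alkene at the end of its chain.

How are the reacting atoms arranged at the saddle point? O1, C7, C3, C4, C6 and C9 form a ring of six atoms, and its shape in the optimised structure is a boat.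

How high is the barrier, and what does that word stand for here? A convention has to be fixed ahead of any energy: barriers are counted from the reactant at its lowest located minimum; unless something else is named they are given in electronic energy, in the gas phase, at ωB97M-V/def2-TZVP//B3LYP-D3(BJ)/def2-SVP.

What does this convention give for the step? The computed answer is a barrier in electronic energy above the reactant at its lowest located minimum at ωB97M-V/def2-TZVP//B3LYP-D3(BJ)/def2-SVP in the gas phase that comes to 36.0 kcal/mol.

From where else can the count start? The path that leads back from the saddle point ends in a minimum of its own on the reactant side. Counted from that point, the same saddle point has a barrier in electronic energy above the minimum at the reactant end of the path at ωB97M-V/def2-TZVP//B3LYP-D3(BJ)/def2-SVP in the gas phase that comes to 35.2 kcal/mol.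

What do other levels of theory make of the same geometries? Side by side, on the geometries optimised at B3LYP-D3(BJ)/def2-SVP, the saddle point's and those of the minima on both sides, the barrier in electronic energy above the reactant at its lowest located minimum in the gas phase comes to 30.0 kcal/mol at B3LYP-D3(BJ)/def2-SVP, 29.0 kcal/mol at B3LYP-D3(BJ)/def2-TZVP, 35.2 kcal/mol at ωB97X-D/6-311+G(d,p), 37.0 kcal/mol at ωB97X-D/def2-SVP and 36.0 kcal/mol at ωB97M-V/def2-TZVP.

How do two of these levels stand against the level at which the geometries were optimised? With the basis set of the geometry kept, set against B3LYP-D3(BJ)/def2-SVP, ωB97X-D/def2-SVP//B3LYP-D3(BJ)/def2-SVP raises the barrier, counted from the reactant at its lowest located minimum, by 7.0 kcal/mol, both in electronic energy in the gas phase. For the other one, set against B3LYP-D3(BJ)/def2-SVP, ωB97X-D/6-311+G(d,p)//B3LYP-D3(BJ)/def2-SVP raises the barrier, counted from the reactant at its lowest located minimum, by 5.1 kcal/mol, both in electronic energy in the gas phase.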